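All four paths start from the same pair of molecules, the nitrone `C=CC[N+:8](=[CH2:2])[O-:5]` and the enol ether `[CH2:4]=[C:1](C)OC`. In the nitrone, N8 carries the allyl group, a double bond to the methylene carbon C2 and a single bond to O5, which bears the formal negative charge. In the enol ether, C1 carries a methyl group and a methoxy group and has a double bond to the methylene carbon C4. In outline, all four paths do the same job: C2 and O5 each take one end of that double bond, and a ring closes that holds N8, C2, O5, C1 and C4, five atoms in all. Two bonds form in each case, C2-N8 drops to a single bond and C1-C4 drops to a single bond.

The fork is a matter of which end goes where. With the substituted carbon at oxygen, C2-C4 forms and O5-C1 forms: `C=CC[N+:8](=[CH2:2])[O-:5].CO[C:1](C)=[CH2:4]>>C=CC[N:8]1[CH2:2][CH2:4][C@@:1](C)(OC)[O:5]1`. C1 ends up bonded to O5 in the ring, and the product is `C=CC[N:8]1[CH2:2][CH2:4][C@@:1](C)(OC)[O:5]1`; the exo and the endo path of this kind share these bonds and this product as drawn. Endo and exo go by the alkene's methyl group here, and not by its ether group. With the substituted carbon at carbon, C2-C1 forms and O5-C4 forms: `C=CC[N+:8](=[CH2:2])[O-:5].CO[C:1](C)=[CH2:4]>>C=CC[N:8]1[CH2:2][C@@:1](C)(OC)[CH2:4][O:5]1`. C1 ends up between C2 and C4 in the ring, and the product is drawn as `C=CCN1C[C@@](C)(OC)CO1` on the endo path and `C=CCN1C[C@](C)(OC)CO1` on the exo path. These are mirror images, and each path gives both.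

That leaves four paths and a few plain questions. How far apart are the reacting atoms at each transition state? How high is each barrier? Does the choice of end count for anything, and does exo against endo? And what goes with the barrier across the four?

The charges are IAO charges and the bond orders are of Wiberg's kind, in the IAO basis, at B3LYP-D3(BJ)/def2-SVP. Take the new bonds in the optimised structures. For the two paths with the substituted carbon at oxygen, the calculation has C2-C4 at 2.15 Å and O5-C1 at 2.30 Å at the transition state of the exo substituted carbon at oxygen path, and C2-C4 at 2.15 Å and O5-C1 at 2.30 Å at the transition state of the endo substituted carbon at oxygen path. For the two paths with the substituted carbon at carbon, the computed structures have C2-C1 at 2.12 Å and O5-C4 at 2.08 Å at the transition state of the endo substituted carbon at carbon path, and C2-C1 at 2.11 Å and O5-C4 at 2.14 Å at the transition state of the exo substituted carbon at carbon path.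

Now the barriers. Unless something else is named, an energy here is an electronic energy at ωB97M-V/def2-TZVP on geometries from B3LYP-D3(BJ)/def2-SVP in the gas phase, and a barrier is counted from the separated molecules. In rising order of the barrier in electronic energy above the separated molecules at ωB97M-V/def2-TZVP//B3LYP-D3(BJ)/def2-SVP in the gas phase: the exo substituted carbon at oxygen path, 12.8 kcal/mol, and the endo substituted carbon at oxygen path, 13.5 kcal/mol, about the same; the exo substituted carbon at carbon path, 21.0 kcal/mol, and the endo substituted carbon at carbon path, 21.6 kcal/mol, about the same. Within the pair with the substituted carbon at oxygen, the barrier in electronic energy above the separated molecules at ωB97M-V/def2-TZVP//B3LYP-D3(BJ)/def2-SVP in the gas phase of the exo substituted carbon at oxygen path and that of the endo substituted carbon at oxygen path lie 0.7 kcal/mol apart, which counts as about the same. The exo substituted carbon at oxygen path and the endo substituted carbon at oxygen path lie too close to name a winner. Across the two kinds, the barrier in electronic energy above the separated molecules at ωB97M-V/def2-TZVP//B3LYP-D3(BJ)/def2-SVP in the gas phase of the exo substituted carbon at oxygen path lies 8.2 kcal/mol below that of the exo substituted carbon at carbon path. For the endo member of the other kind, the barrier in electronic energy above the separated molecules at ωB97M-V/def2-TZVP//B3LYP-D3(BJ)/def2-SVP in the gas phase of the exo substituted carbon at oxygen path lies 8.8 kcal/mol below that of the endo substituted carbon at carbon path.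

Now the transition states themselves. How far has each come along its path? The transition state of the exo substituted carbon at oxygen path is early, and the transition state of the endo substituted carbon at oxygen path is early. Of the other two, the transition state of the exo substituted carbon at carbon path is early, while the transition state of the endo substituted carbon at carbon path is central.

Where does the charge stand on the two alkene carbons? The calculation places C4 with a charge of -0.36 e at the transition state of the exo substituted carbon at oxygen path and C1 with a charge of 0.26 e. The endo path of that kind carries C4 with a charge of -0.36 e at the transition state of the endo substituted carbon at oxygen path and C1 with a charge of 0.26 e. On the other kind come C1 with a charge of 0.17 e at the transition state of the endo substituted carbon at carbon path and C4 with a charge of -0.27 e. Its exo member carries C1 with a charge of 0.16 e at the transition state of the exo substituted carbon at carbon path and C4 with a charge of -0.27 e.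

The nitrone oxygen comes next. In rising order of the charge on O5 at the transition state: the endo substituted carbon at oxygen path, -0.52 e, and the exo substituted carbon at oxygen path, -0.51 e, about the same; the exo substituted carbon at carbon path, -0.43 e, and the endo substituted carbon at carbon path, -0.42 e, about the same. Does that charge go along with the barrier?

Among the four paths, in every pair that differs in both, the lower barrier in electronic energy above the separated molecules at ωB97M-V/def2-TZVP//B3LYP-D3(BJ)/def2-SVP in the gas phase goes with the more negative charge on O5 at the transition state.

Now the two sides of the reaction as relaxed molecules. In rising order of the reaction energy in electronic energy between the separate, relaxed molecules of the two sides at ωB97M-V/def2-TZVP//B3LYP-D3(BJ)/def2-SVP in the gas phase: the endo substituted carbon at oxygen path, -38.7 kcal/mol, and the exo substituted carbon at oxygen path, -38.7 kcal/mol, about the same; the endo substituted carbon at carbon path, -27.8 kcal/mol, and the exo substituted carbon at carbon path, -27.8 kcal/mol, about the same. Does the reaction energy go along with the barrier here?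

Among the four paths, in every pair that differs in both, the lower barrier in electronic energy above the separated molecules at ωB97M-V/def2-TZVP//B3LYP-D3(BJ)/def2-SVP in the gas phase goes with the lower reaction energy between the separate, relaxed molecules of the two sides.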